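Student: How high is the barrier of `C[CH:4]=[N+:6]=[N-:8].C[C:5](C(=O)C(F)(F)F)=[CH2:7]>>C[C@@H:4]1[N:6]=[N:8][CH2:7][C@:5]1(C)C(=O)C(F)(F)F`, and what does its transition state look like?

Tutor: The forecaster's first thought on seeing these structures was that C4 should be the nucleophilic end of the diazo compound. It reasoned that the trifluoroacetyl group should activate the alkene.

Before we follow that thought further, let us read the drawing slowly, atom by atom. The step drawn here, read from left to right, is a 1,3-dipolar cycloaddition of a diazo compound to an alkene. Partner A is `C[CH:4]=[N+:6]=[N-:8]`, which bears C4, N6 and N8, and partner B is `[CH2:7]=[C:5](C)C(=O)C(F)(F)F`, which bears C5 and C7. In the first molecule, C4 carries a methyl group and a hydrogen, and it is joined to N6, which is joined in turn to the terminal N8. In the second molecule, C5 carries a methyl group and the trifluoroacetyl group, and it shares a double bond with the methylene end, C7. Two bonds form, C4-C5 and N8-C7. C4-N6 drops to a single bond, and C5-C7 drops to a single bond. The product has a five-membered ring made of C4, N6, N8, C7 and C5.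

Now back to the forecaster, who had only this drawing to work with. The forecaster reasoned that the two new bonds joined very different partners, so it expected a quite asynchronous transition state. It expected C4-C5 to be the more advanced bond, since that bond would join the nucleophilic carbon to what it mistook for the electrophilic alkene carbon, which in this enone is C7, not C5. It expected N8-C7 to stay long at the transition state. The forecaster thought that the new quaternary centre at C5 should cost some energy. It expected that centre to raise the barrier above the complex of the two partners slightly. The forecaster judged the step strongly exothermic, and it expected an early transition state.

Keep those guesses in mind while we take the calculation one question at a time. The setting comes at the start: the setting, unless another is named: electronic energy, ωB97M-V/def2-TZVP//B3LYP-D3(BJ)/def2-SVP, the gas phase, with a barrier measured from the complex of the two partners. The path runs in one stage.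

Take the frontier orbitals of the two partners. Partner A has the HOMO of partner A at -5.7 eV at B3LYP-D3(BJ)/def2-SVP and the LUMO of partner A at -1.2 eV at B3LYP-D3(BJ)/def2-SVP. Partner B has the HOMO of partner B at -7.8 eV at B3LYP-D3(BJ)/def2-SVP and the LUMO of partner B at -2.4 eV at B3LYP-D3(BJ)/def2-SVP. The gap from the HOMO of partner A to the LUMO of partner B at B3LYP-D3(BJ)/def2-SVP, 3.3 eV, is smaller than the gap from the HOMO of partner B to the LUMO of partner A at B3LYP-D3(BJ)/def2-SVP, 6.6 eV.

The next question is what it costs to bring the two molecules into their transition-state shapes, and what they get back from each other there. The 20.5 kcal/mol of electronic energy to distort partner A, the 9.3 kcal/mol of electronic energy to distort partner B and the electronic interaction energy of -25.0 kcal/mol between them add up to the barrier of 4.8 kcal/mol in electronic energy above the separated molecules at B3LYP-D3(BJ)/def2-SVP in the gas phase.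

Now to the climb from the complex, which is what you asked about. The calculation arrives at a barrier that comes to 14.9 kcal/mol above the complex of the two partners, in electronic energy at ωB97M-V/def2-TZVP//B3LYP-D3(BJ)/def2-SVP in the gas phase. The blind forecast of 13.5 kcal/mol for the barrier in electronic energy above the complex of the two partners at ωB97M-V/def2-TZVP//B3LYP-D3(BJ)/def2-SVP in the gas phase turned out 1.4 kcal/mol too low, which counts as a hit. Past the saddle point comes a reaction energy that comes to -29.7 kcal/mol between the minima at the two ends of the path, in electronic energy at ωB97M-V/def2-TZVP//B3LYP-D3(BJ)/def2-SVP in the gas phase.

Let us turn to the geometry, taking one new bond at a time. The optimised structure has C4-C5 at 1.58 Å at the product end of the path and C4-C5 at 2.34 Å at the transition state. The forecast of 2.22 Å for C4-C5 turned out 0.12 Å too short, which counts as a hit.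

At the methylene end of the alkene, the path ends with N8-C7 at 1.48 Å at the product end of the path and passes through N8-C7 at 2.04 Å at the transition state. The forecast of 2.70 Å for N8-C7 turned out 0.66 Å too long.

Lengths are one measure of bonding, and there is a second. Here by bond order is meant the Wiberg bond order in the IAO basis, by charge the IAO charge, at B3LYP-D3(BJ)/def2-SVP. The saddle point carries a C4-C5 bond order of 0.29 at the transition state and an N8-C7 bond order of 0.44. The bonds that were there from the start stand at a C4-N6 bond order of 1.31, a C5-C7 bond order of 1.41 and an N6-N8 bond order of 2.21.

What about the charges on the four atoms that join up? For the two ends of partner A, the calculation has -0.22 e on C4 at the reactant end of the path beside -0.09 e on C4 at the transition state. Then comes -0.15 e on N8 at the reactant end of the path beside -0.07 e on N8 at the transition state. On partner B, C5 has -0.03 e on C5 at the reactant end of the path beside -0.07 e on C5 at the transition state. C7 has -0.24 e on C7 at the reactant end of the path beside -0.26 e on C7 at the transition state.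

That leaves the last part of your question: where on the path does this structure stand? C4-C5 has covered 30% of the way to its product bond order, and N8-C7 has covered 43% of the way to its product bond order. The guess that C4-C5 would be the more advanced bond does not hold: N8-C7 is ahead. On average the two forming bonds stand at 37% of their change in bond order. The blind forecast that the transition state would be early holds: this is an early transition state.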